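`CO[B:4](OC)[C@H:1]1[CH:8]=[CH:5][CH:9]=[C:6]1C(F)F`

What sits on the atoms that matter? Boron, with its two methoxy groups, stands on C1, which also carries one hydrogen, and the next ring atom, C6, carries the difluoromethyl group. The ring has five carbons. The reaction as drawn is `CO[B:4](OC)[C@H:1]1[CH:8]=[CH:5][CH:9]=[C:6]1C(F)F>>CO[B:4](OC)[C@@:6]1(C(F)F)[CH:1]=[CH:8][CH:5]=[CH:9]1`. On the right, boron and the difluoromethyl group share C6, and C1 has become a doubly bonded carbon. The bond B4-C6 forms and the bond B4-C1 breaks. In the drawing, C1-C8 rises to a double bond, C9-C5 rises to a double bond, C6-C9 drops to a single bond and C5-C8 drops to a single bond.

The step drawn here, read from left to right, is a [1,5]-sigmatropic shift of a boryl group around a cyclopentadiene ring.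

What might such a move cost, judging from the structures alone? The forecaster reasoned that the empty orbital on boron would accept electron density from the diene in a bridged transition state. It reasoned that the oxygen lone pairs would partly fill that orbital and make boron a weaker acceptor. The forecaster judged that the difluoromethyl group would do little to help the bridging boron. For the balance of the two ends, the forecaster reasoned that substituents on such a ring would prefer doubly bonded carbons. It expected the product to lie above the reactant, with boron and the difluoromethyl group brought onto one saturated carbon.

Before any barrier can be quoted, what has to be agreed? The level is ωB97M-V/def2-TZVP//B3LYP-D3(BJ)/def2-SVP in the gas phase, the energies are given in electronic energy and a barrier is counted from the reactant at its lowest located minimum, unless something else is named. The calculation finds a 20.6 kcal/mol barrier in electronic energy above the reactant at its lowest located minimum at ωB97M-V/def2-TZVP//B3LYP-D3(BJ)/def2-SVP in the gas phase. The blind forecast of 17.0 kcal/mol for the barrier in electronic energy above the reactant at its lowest located minimum at ωB97M-V/def2-TZVP//B3LYP-D3(BJ)/def2-SVP in the gas phase came out 3.6 kcal/mol too low.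

Is that bare figure the one to trust? Adding zero-point energy brings a 19.5 kcal/mol barrier in electronic energy with zero-point energy above the reactant at its lowest located minimum at ωB97M-V/def2-TZVP//B3LYP-D3(BJ)/def2-SVP in the gas phase. Enthalpy comes next, with a 19.2 kcal/mol barrier in enthalpy above the reactant at its lowest located minimum at ωB97M-V/def2-TZVP//B3LYP-D3(BJ)/def2-SVP in the gas phase. The free energy of activation is the gap in free energy between the reactant and the saddle point, the quantity that enters the rate of a step. The harmonic treatment yields a 20.7 kcal/mol barrier in free energy (harmonic, 1 atm) above the reactant at its lowest located minimum at ωB97M-V/def2-TZVP//B3LYP-D3(BJ)/def2-SVP in the gas phase. Handling the low modes after Grimme yields a 20.1 kcal/mol barrier in free energy (low modes after Grimme, 1 atm) above the reactant at its lowest located minimum at ωB97M-V/def2-TZVP//B3LYP-D3(BJ)/def2-SVP in the gas phase. What of the standard state? A change of standard state brings a 20.7 kcal/mol barrier in free energy (harmonic, 1 M) above the reactant at its lowest located minimum at ωB97M-V/def2-TZVP//B3LYP-D3(BJ)/def2-SVP in the gas phase and a 20.1 kcal/mol barrier in free energy (low modes after Grimme, 1 M) above the reactant at its lowest located minimum at ωB97M-V/def2-TZVP//B3LYP-D3(BJ)/def2-SVP in the gas phase.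

Where does the count begin? The minimum at the reactant end of the path is a starting point of its own, and from it the climb is a 20.3 kcal/mol barrier in electronic energy above the minimum at the reactant end of the path at ωB97M-V/def2-TZVP//B3LYP-D3(BJ)/def2-SVP in the gas phase.

Where does the step lead? The shift ends with a 3.1 kcal/mol reaction energy in electronic energy between the reactant and the product, each at its lowest located minimum at ωB97M-V/def2-TZVP//B3LYP-D3(BJ)/def2-SVP in the gas phase. The blind forecast of 3.0 kcal/mol for the reaction energy in electronic energy between the reactant and the product, each at its lowest located minimum at ωB97M-V/def2-TZVP//B3LYP-D3(BJ)/def2-SVP in the gas phase came out 0.1 kcal/mol too low, which counts as a hit. The path has a 3.7 kcal/mol reaction energy in electronic energy between the minima at the two ends of the path at ωB97M-V/def2-TZVP//B3LYP-D3(BJ)/def2-SVP in the gas phase. The same path shows a 4.5 kcal/mol reaction energy in electronic energy between the minima at the two ends of the path at B3LYP-D3(BJ)/def2-SVP in the gas phase.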